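The fluoro member: `O=[C:3]=[CH:2]F.COC(OC)[CH:4]=[O:9]>>COC(OC)[C@@H:4]1[C@@H:2](F)[C:3](=O)[O:9]1`. The methyl member: `C[CH:2]=[C:3]=O.COC(OC)[CH:4]=[O:9]>>COC(OC)[C@H:4]1[C@H:2](C)[C:3](=O)[O:9]1`. The two reactions shown share their class: either one, taken from left to right as drawn, is a [2+2] cycloaddition of a ketene with a carbonyl compound to a beta-lactone.

The single change between the two drawings is the group on C2: a fluorine atom in the fluoro member, a methyl group in the methyl member. On the left-hand side of each reaction I see two molecules. One is the ketene, with an oxygen on C3, a double bond from C3 to C2, and a hydrogen plus the changed group on C2. The other, the same in both members, is dimethoxyacetaldehyde: C4 is the aldehyde carbon, double-bonded to O9 and attached to a carbon that holds two methoxy groups. On the right-hand side there is one molecule, a four-membered ring made of C2, C3, O9 and C4, with a carbonyl oxygen on C3 and the dimethoxymethyl group on C4. The new bonds are C2-C4 and C3-O9. C2-C3 drops to a single bond, and C4-O9 drops to a single bond. The changed group stands directly on C2, an atom whose bonds change, on both sides of the arrow. On the right-hand side, C2 is the ring carbon bonded to C3 and C4.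

The reaction energies compared are electronic ones, for the gas phase; for both members the reaction energy is taken between the separate, relaxed molecules of the two sides, right-hand side less left-hand side; which member has the lower, that is the more negative, reaction energy is said only for differences above 1.0 kcal/mol; at neither level is a structure relaxed again: reactants and products stand as optimised at B3LYP-D3(BJ)/def2-SVP. Taken at B3LYP-D3(BJ)/def2-SVP, the reaction energy is -48.6 kcal/mol in the fluoro member's case and -39.2 kcal/mol in the methyl member's: the fluoro member is lower in reaction energy by 9.4 kcal/mol. The reaction energies at ωB97M-V/def2-TZVP are -49.1 kcal/mol (the fluoro member) and -39.3 kcal/mol (the methyl member); the fluoro member's reaction energy is the lower of the two, by 9.8 kcal/mol. The methyl member's reaction energy less the fluoro member's equals the energy of an exchange on paper, in which the methyl member's reaction runs forwards and the fluoro member's backwards. The step from B3LYP-D3(BJ)/def2-SVP to ωB97M-V/def2-TZVP changes the reaction energy of the fluoro member by -0.5 kcal/mol and that of the methyl member by -0.1 kcal/mol; the difference was +9.4 kcal/mol and becomes +9.8 kcal/mol: a change of 0.4 kcal/mol. For 461 pairs from 357 reactions of the class, signs aside, the median is 0.8 kcal/mol for a reaction energy's shift and 0.4 kcal/mol for a difference's change, and 0.9 kcal/mol bounds the change in eight pairs out of ten; a lower member can be named at B3LYP-D3(BJ)/def2-SVP in 393 pairs: at ωB97M-V/def2-TZVP the same member is lower in 382, the other in none, and the call is too close in 11; that count includes this pair. On a further pair from this class, the difference at B3LYP-D3(BJ)/def2-SVP is kept as the estimate at ωB97M-V/def2-TZVP, with 0.9 kcal/mol either way covering eight cases out of ten; the ranking is kept in 382 of 393 ranked pairs; one reaction energy alone shifts by 0.8 kcal/mol in the median, at least double the 0.4 kcal/mol of a difference; what is measured is the change of level, not the error of either level. Carried over unchanged, this pair's difference would be off by 0.4 kcal/mol, within the 0.9 kcal/mol allowed; at B3LYP-D3(BJ)/def2-SVP as at ωB97M-V/def2-TZVP, the lower reaction energy belongs to the fluoro member.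

How often such an estimate holds was counted on some computed cases of the class; for further cases it may hold less often.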